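Bonds to make and break, straight from the drawing `C[C:2]1=[C:4](Cl)[CH2:5][N:9]=[N:7][CH2:1]1>>C[C:2]([C:4](Cl)=[CH2:5])=[CH2:1].[N:9]#[N:7]`: C5-N9 and C1-N7 break, and every other change is one of bond order.

As drawn, from left to right, this step is a retro-Diels-Alder loss of dinitrogen from a 3,6-dihydropyridazine to a diene.

The reactant is a six-membered ring running C2, C4, C5, N9, N7, C1, with its two double bonds at C4-C2 and N7-N9. C2 carries a methyl group and C4 a chlorine atom. C1 and C5 are methylene carbons, C1 tied to N7 and C5 tied to N9. On the nitrogen side, N7-N9 rises to a triple bond and the pair leaves as dinitrogen. On the carbon side, C5-C4 rises to a double bond, C2-C1 rises to a double bond, and C4-C2 drops to a single bond. Note for later: the diene is an open chain with C1 and C5 as its methylene ends.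

As its zero a barrier has the reactant at its lowest located minimum; all barriers rest on electronic energies from B3LYP-D3(BJ)/def2-SVP; every structure stays as optimised in the gas phase; a solvent model changes the energy alone. In a conductor-like polarizable continuum model of acetonitrile this step's barrier is 13.3 kcal/mol; in the SMD (solvation model based on density) continuum model of acetonitrile it is 14.2 kcal/mol: a change of +0.9 kcal/mol. Looking at all 345 counted steps of this class, the median of the shifts is +0.7 kcal/mol, and +0.5 kcal/mol to +0.9 kcal/mol is the span of eight in ten; this step, itself counted, lies at the upper edge of that span. With a further step of the class in view, the barrier in the conductor-like model of acetonitrile plus 0.7 kcal/mol serves as the estimate of the one in the SMD model of acetonitrile, plus or minus 0.2 kcal/mol, the farthest that the span runs from its median; the margin speaks of the shift alone and leaves open whether either model is right. Taking this step as the case, 13.3 kcal/mol plus 0.7 kcal/mol is 14.0 kcal/mol; computed in the SMD model of acetonitrile, the barrier is 14.2 kcal/mol, so that 0.2 kcal/mol lies between the two, inside the margin; had nothing been added, 0.9 kcal/mol would lie between the two.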